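Before any number, what has to be known? First the structures: `C[C@]1([OH:6])C[C@@](c2cccc(OC(F)(F)F)c2)([C@H](O)c2ccccn2)C1.CC(C)[C:3](=O)[n+:5]1ccc(N2CCCC2)cc1.CC(=O)[O-:1]>>CC(C)[C:3](=O)[O:6][C@]1(C)C[C@](c2cccc(OC(F)(F)F)c2)([C@H](O)c2ccccn2)C1.CC(=O)[OH:1].c1c[n:5]ccc1N1CCCC1`.

The forecaster reasoned that the tertiary cyclobutanol oxygen O6 should attack the activated carbonyl carbon C3 and that acetate should act as a general base and remove H6. The forecaster saw the drawings, the changing bonds, the method and what was asked, and no number.

What does the drawing itself offer? O6 carries H6 on a four-membered ring that also bears a methyl group. C3 is the carbonyl carbon of the isobutyryl group and is bonded to N5 of the positively charged ring. O1 carries the negative charge of the acetate.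

What should the step cost? The forecaster pictured a tight ion pair in the gas phase, held by electrostatics. It reasoned that charge separation should be no problem, since the step should neutralise the pair. The cost should come from pulling the alcohol in to the carbonyl carbon and from partly losing the ion-pair stabilisation. The forecaster argued that the pyrrolidino donor should make the acylpyridinium a less reactive electrophile and should raise the barrier. Approach should be hindered by the branched isobutyryl group and by the methyl group and ring on the tertiary carbon. The cyclobutane ring should pull its substituents back and should spare the alcohol some of this. The forecaster reasoned that acetate should be a strong base in the gas phase and should make the step easy. The forecaster concluded with one figure for the barrier.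

And the transition state? The forecaster expected the proton transfer to be further along than the bonding of the heavy atoms. It reasoned that the naked carboxylate should attract the proton strongly and that the alkoxide character of O6 should drive the attack. H6 should sit mostly on O1. The O6-C3 bond should be advanced but stretched, in a near-tetrahedral arrangement.

Now the calculation. The change drawn is an acyl transfer from an acyl pyridinium ion to an alcohol, with a carboxylate taking the proton.

How high is the step? Barriers count from the path's first minimum, in gas-phase electronic energy; in that minimum the molecules lie together as a single complex. Behind both energies and geometries stands OrbMol v2, a neural network potential. The potential was built to copy ωB97M-V/def2-TZVPD. The electronic energies were corrected by a small network trained on related steps at the potential's target DFT level. The computation finds an activation barrier of 12.2 kcal/mol. The blind forecast of 12.0 kcal/mol for the barrier came out 0.2 kcal/mol too low. One conformer and arrangement of the partners was followed, and a lower one is not ruled out.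

What separates the two sides of the step? Here the answer is a -11.3 kcal/mol reaction energy between the path's two minima, the products lying together as one complex.

Bonds next. Wiberg bond orders were taken from GFN2-xTB. How far have C3-N5 and O6-H6 changed at the transition state? The bond to the ring nitrogen shows C3-N5 of length 1.46 Å at the path's start and C3-N5 at 1.54 Å in the transition structure. Beside it stands a bond order of 0.81 for C3-N5. The hydroxyl bond of the substrate shows O6-H6 of length 0.99 Å in the path's first minimum and O6-H6 at 1.13 Å at the transition state. Next to that comes a bond order of 0.49 for O6-H6.

What of the attacking oxygen? The new ester bond carries a bond order of 0.33 for O6-C3. The optimised structures place O6-C3 at 1.36 Å at the product end and O6-C3 at 1.93 Å in the transition structure. The guess of 1.65 Å for O6-C3 came out 0.28 Å too short.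

And the proton? The new bond on the acetate carries a bond order of 0.33 for H6-O1. The computed geometries have H6-O1 at 0.98 Å at the path's product end and H6-O1 at 1.29 Å at the saddle. The forecast of 1.12 Å for H6-O1 turned out 0.17 Å too short. Electronic energies hold no zero-point energy, and a hydrogen moves in this step. The path ends with the pyridine off the carbon, and a shallow adduct in between cannot be ruled out at the reference level.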